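In `C[c:9]1[n:5][cH:1][cH:3][n:4][n:11]1.C[C:7](C)=[CH2:6]>>C[C@:9]12[N:5]=[CH:1][C@H:3]([N:4]=[N:11]1)[CH2:6][C:7]2(C)C`, a methyl group sits on C9, which lies between N5 and N11 in the six-membered ring. C3 carries one hydrogen and lies between C1 and N4. On the alkene, C7 carries two methyl groups and C6 is a methylene end. Two bonds form, and no bond breaks. C9 and C3 stand opposite each other in the ring, and both become bonded to the alkene carbons. The new bond C9-C7 joins two carbons that both bear methyl groups, while the new bond C3-C6 joins a ring carbon bearing hydrogen to the methylene end. In the drawn product, N11-N4 rises to a double bond, N5-C1 rises to a double bond, and C7-C6 drops to a single bond.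

The step drawn here, read from left to right, is a Diels-Alder reaction of an azine with an alkene.

The saddle point and the minima on both sides were optimised at B3LYP-D3(BJ)/def2-SVP, and every other level used here is a single point on those geometries. How high is the barrier to these two new bonds at the level of the geometries? How far does that number differ at the other levels, and what reaction energy stands beside each barrier?

The level is B3LYP-D3(BJ)/def2-SVP in the gas phase and the energies are given in electronic energy, unless something else is named; a barrier is counted from the separated molecules. The calculation finds a barrier of 18.7 kcal/mol in electronic energy above the separated molecules at B3LYP-D3(BJ)/def2-SVP in the gas phase. Next comes a barrier of 23.0 kcal/mol in electronic energy above the separated molecules at B3LYP-D3(BJ)/def2-TZVP//B3LYP-D3(BJ)/def2-SVP in the gas phase. A further single point yields a barrier of 19.6 kcal/mol in electronic energy above the separated molecules at M06-2X/6-311+G(d,p)//B3LYP-D3(BJ)/def2-SVP in the gas phase. Two others return a barrier of 22.4 kcal/mol in electronic energy above the separated molecules at ωB97X-D/6-311+G(d,p)//B3LYP-D3(BJ)/def2-SVP in the gas phase and a barrier of 25.0 kcal/mol in electronic energy above the separated molecules at ωB97X-D/def2-TZVP//B3LYP-D3(BJ)/def2-SVP in the gas phase. The series of barriers closes with a barrier of 23.1 kcal/mol in electronic energy above the separated molecules at ωB97M-V/def2-TZVP//B3LYP-D3(BJ)/def2-SVP in the gas phase.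

Now the reaction energies, in the same sequence of levels. The step as a whole has a reaction energy in electronic energy between the separate, relaxed molecules of the two sides at B3LYP-D3(BJ)/def2-SVP in the gas phase that comes to -11.2 kcal/mol. The single points then return a reaction energy in electronic energy between the separate, relaxed molecules of the two sides at B3LYP-D3(BJ)/def2-TZVP//B3LYP-D3(BJ)/def2-SVP in the gas phase that comes to -5.3 kcal/mol and a reaction energy in electronic energy between the separate, relaxed molecules of the two sides at M06-2X/6-311+G(d,p)//B3LYP-D3(BJ)/def2-SVP in the gas phase that comes to -16.1 kcal/mol. Next stand a reaction energy in electronic energy between the separate, relaxed molecules of the two sides at ωB97X-D/6-311+G(d,p)//B3LYP-D3(BJ)/def2-SVP in the gas phase that comes to -15.2 kcal/mol and a reaction energy in electronic energy between the separate, relaxed molecules of the two sides at ωB97X-D/def2-TZVP//B3LYP-D3(BJ)/def2-SVP in the gas phase that comes to -12.1 kcal/mol. The series closes with a reaction energy in electronic energy between the separate, relaxed molecules of the two sides at ωB97M-V/def2-TZVP//B3LYP-D3(BJ)/def2-SVP in the gas phase that comes to -15.6 kcal/mol.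

What remains is the distance of each single-point barrier from the barrier at the level of the geometries. Taking the levels in turn, set against B3LYP-D3(BJ)/def2-SVP, B3LYP-D3(BJ)/def2-TZVP//B3LYP-D3(BJ)/def2-SVP raises the barrier, counted from the separated molecules, by 4.3 kcal/mol, both in electronic energy in the gas phase. Next, set against B3LYP-D3(BJ)/def2-SVP, M06-2X/6-311+G(d,p)//B3LYP-D3(BJ)/def2-SVP moves the barrier, counted from the separated molecules, by 0.9 kcal/mol, which counts as about the same, both in electronic energy in the gas phase. For the following single point, set against B3LYP-D3(BJ)/def2-SVP, ωB97X-D/6-311+G(d,p)//B3LYP-D3(BJ)/def2-SVP raises the barrier, counted from the separated molecules, by 3.7 kcal/mol, both in electronic energy in the gas phase. Then, set against B3LYP-D3(BJ)/def2-SVP, ωB97X-D/def2-TZVP//B3LYP-D3(BJ)/def2-SVP raises the barrier, counted from the separated molecules, by 6.4 kcal/mol, both in electronic energy in the gas phase. Finally, set against B3LYP-D3(BJ)/def2-SVP, ωB97M-V/def2-TZVP//B3LYP-D3(BJ)/def2-SVP raises the barrier, counted from the separated molecules, by 4.4 kcal/mol, both in electronic energy in the gas phase.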